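What stands on or next to the reacting atoms? Only the drawing can say, so it comes before any claim about what happens: `O=C1CC[N+:8](=[CH2:3])[N-:9]1.C1CC1[CH:1]=[CH2:5]>>O=C1CC[N:8]2[CH2:3][CH2:5][C@H:1](C3CC3)[N:9]12`. Partner A is `[CH2:3]=[N+:8]1CCC(=O)[N-:9]1`, which bears C3, N8 and N9, and partner B is `[CH2:5]=[CH:1]C1CC1`, which bears C1 and C5. The step drawn here, read from left to right, is a 1,3-dipolar cycloaddition of an azomethine imine to an alkene.

The ring of partner A has five atoms and holds a carbonyl group. N8 carries the formal positive charge and is doubly bonded to C3, a methylene end. N9 carries the formal negative charge and is joined to N8 and to the carbonyl carbon. On partner B, the cyclopropyl group sits on C1, while C5 is a methylene end. Two bonds form, C3-C5 and N9-C1. C3-N8 drops to a single bond, and C5-C1 drops to a single bond.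

What could be inferred from these groups alone, before any calculation? The forecaster reasoned that C3 was the electrophilic end of partner A and, mistakenly, that N9 was a softer, less nucleophilic end; in an azomethine imine that nitrogen is the more nucleophilic end. It reasoned that the cyclopropyl group would donate through its bent bonds and that C5 would be the nucleophilic end of partner B. The forecaster expected C5 to attack C3 and expected C1 to take on some cation-like character. C3-C5 should then stand further along than N9-C1 at the saddle point. The forecaster guessed a distance at the saddle point for each of the two. The forecaster argued that partner B had no conjugating acceptor and that the barrier would rest mainly on the match between C5 and C3. The forecaster guessed a barrier above the complex from that.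

None of this counts until it is tested, and the first thing to test is geometry. How long are the forming bonds at the saddle point? The optimised structure has lengths of 2.11 Å for C3-C5 and 2.37 Å for N9-C1 at the transition state. For the new carbon-carbon bond, the forecast of 2.18 Å for C3-C5 is 0.07 Å longer than the calculated value and counts as a hit. The forecast of 2.46 Å for N9-C1 is 0.09 Å longer than the calculated value and counts as a hit.

A distance still has to be turned into progress. How far has each bond come? To answer that, a definition is needed: the bond orders are of Wiberg's kind, in the IAO basis and the charges are IAO charges, at B3LYP-D3(BJ)/def2-SVP. The calculation finds a C3-C5 bond order of 0.43 at the transition state and an N9-C1 bond order of 0.25. C3-C5 stands at 43% of its change in bond order, and N9-C1 stands at 26% of its change in bond order. The blind forecast that C3-C5 would be further along than N9-C1 at the transition state has the numbers leaning in its favour: they put C3-C5 ahead, though not by enough on every measure for a firm call.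

And what of the bonds that were drawn double? The same structure carries a C3-N8 bond order of 1.35 at the transition state and a C5-C1 bond order of 1.50. Where between reactant and product does the saddle point lie? On average the two forming bonds stand at 34% of their change in bond order, and the saddle point is early. Does the path hide an intermediate? The path has a single stage.

Energies come next, and their terms must be fixed beforehand: unless the sentence names something else, read every energy as electronic energy at ωB97M-V/def2-TZVP on geometries from B3LYP-D3(BJ)/def2-SVP in the gas phase and every barrier as measured from the complex of the two partners. Which pair of frontier orbitals lies closer? The gap from the HOMO of partner A to the LUMO of partner B at B3LYP-D3(BJ)/def2-SVP, 6.5 eV, is larger than the gap from the HOMO of partner B to the LUMO of partner A at B3LYP-D3(BJ)/def2-SVP, 5.1 eV. What does it cost to bend each partner into shape, and what comes back once they interact? The 13.9 kcal/mol of electronic energy to distort partner A, the 7.9 kcal/mol of electronic energy to distort partner B and the electronic interaction energy of -19.7 kcal/mol between them add up to the barrier of 2.1 kcal/mol in electronic energy above the separated molecules at B3LYP-D3(BJ)/def2-SVP in the gas phase.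

How high is the climb from the complex? The calculation arrives at a barrier of 15.0 kcal/mol at ωB97M-V/def2-TZVP//B3LYP-D3(BJ)/def2-SVP in the gas phase, in electronic energy, above the complex of the two partners. The blind forecast of 19.0 kcal/mol for the barrier in electronic energy above the complex of the two partners at ωB97M-V/def2-TZVP//B3LYP-D3(BJ)/def2-SVP in the gas phase lies 4.0 kcal/mol over the calculated value. Where does the step end? The path closes with a -35.6 kcal/mol reaction energy at ωB97M-V/def2-TZVP//B3LYP-D3(BJ)/def2-SVP in the gas phase, in electronic energy, between the minima at the two ends of the path.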